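`[CH:8](=N\[H])/[C:7]([N:3]1[CH2:2][CH2:1][N:4]([CH2:5][CH2:6]1)S(N(C)C)(=O)=O)=C(/OC1CCCC1)C(Nc1cccc(Cl)c1)=O`

Two groups flank the ring we care about: at N3 sits C7, an alkene carbon that also carries the imine carbon C8 and whose partner holds a cyclopentyloxy group and a chlorophenyl amide, and at N4 sits a dimethylaminosulfonyl group. We draw the whole molecule: `[CH:8](=N\[H])/[C:7]([N:3]1[CH2:2][CH2:1][N:4]([CH2:5][CH2:6]1)S(N(C)C)(=O)=O)=C(/OC1CCCC1)C(Nc1cccc(Cl)c1)=O`. The step is a piperazine ring moving out of its chair. We follow the ring atoms C5-C6-N3-C2-C1-N4, and both ring nitrogens carry their substituents along as the ring folds. The origin of the energies and coordinates is OrbMol v2, a neural network potential. On the board we put our questions. What shape does the ring reach? How deep is its pucker along the way? Does N4 change its geometry under the sulfonyl group? How far does N3-C7 leave flat? What does the step cost? The two minima are a chair and a boat-like form. At the top of the barrier the ring's puckering amplitude comes to 0.55 Å; it is 0.54 Å in the chair and 0.73 Å in the boat-like form. The angle sum at N4 goes from about 345° in the chair to 346° at the top of the barrier and to about 345° in the boat-like form. The departure from flat about N3-C7 is about 30° at the top of the barrier. The potential approximates ωB97M-V/def2-TZVPD. We now write the energies beside these three shapes. Barriers count from the starting minimum, in gas-phase electronic energy. The path from the chair passes a saddle point 7.9 kcal/mol above the start. The path started from a single starting conformer. The second minimum sits 3.0 kcal/mol above the first. The boat-like form then faces 4.9 kcal/mol for the reverse step. This is the first leg of a ring inversion; the way on to the other chair was not computed.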